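`CO[C@H]1[C@](O)([C@]2(C)CO2)[C@@]2(COC(C)(C)O2)OC[C:4]1=[O:1].[RuH2:3]<-1<-2(<-[C-]#[O+])<-[P](C(C)C)(C(C)C)CC[NH:6]1CC[P]2(C(C)C)C(C)C`

Both sides of this step keep the pyran ring with its methoxy group, tertiary alcohol, methyl epoxide and spiro acetonide, and Ru3 keeps its other hydride and its carbon monoxide.

`CO[C@H]1[C@](O)([C@]2(C)CO2)[C@@]2(COC(C)(C)O2)OC[C:4]1=[O:1].[RuH2:3]<-1<-2(<-[C-]#[O+])<-[P](C(C)C)(C(C)C)CC[NH:6]1CC[P]2(C(C)C)C(C)C>>CO[C@H]1[C@](O)([C@]2(C)CO2)[C@@]2(COC(C)(C)O2)OC[C@@H:4]1[O-:1].[RuH+:3]<-1<-2(<-[C-]#[O+])<-[P](C(C)C)(CC[NH:6]1CC[P]2(C(C)C)C(C)C)C(C)C`

OrbMol v2 (a neural network potential) gave both geometries and energies. On the organic partner, C4 is the ring carbonyl carbon, O1 is its oxygen, and one neighbour of C4 bears the methoxy group. The change drawn is a hydride transfer from ruthenium to a carbonyl carbon, which gives an ion pair. On the metal partner, H3 is one of the hydrides on Ru3, and N6 carries H6. At the start Ru3 bears carbon monoxide and an amine pincer with two diisopropylphosphino arms. In the drawing C4-H3 forms while Ru3-H3 breaks. In the end drawing, O1 is an alkoxide, C4 is a new stereocentre, and Ru3 is a cation.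

The drawing leaves some things open. Do the partners start apart or together? Which lengths do we get for the end points? How far has H3 travelled between Ru3 and C4 at the saddle, and where is H6 relative to O1 there? What holds O1 at the end, and does H3 lose all touch with Ru3? What does the step cost, and where does it land?

Now the shape, point by point. At the start the two drawn molecules make up one complex. No bond lengths are given for the start and the end, as too few were checked.

First the moving hydrogen. At the transition state C4-H3 stands at 1.75 Å, and at the transition state Ru3-H3 reads 1.77 Å. Then the carbonyl and the metal-nitrogen link. At the transition state O1-C4 is 1.24 Å, and Ru3-N6 comes to 2.19 Å at the saddle. Next the amine hydrogen. O1···H6 is 2.00 Å at the transition state, and at the saddle point N6-H6 measures 1.02 Å. Last the angles. At the saddle point the angle Ru3-H3-C4 comes to 141°, and at the transition state the angle N6-H6-O1 comes to 152°.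

Then the far end of the step. The step ends at an ion pair, in which O1 is held by H6 on N6. The drawing leaves it out, but at the end H3 is still held by Ru3 as well.

Now the energies. OrbMol v2 approximates ωB97M-V/def2-TZVPD; a small network taught at that level on similar steps corrected the electronic energies. The electronic energies include no zero-point energy, and a hydrogen moves in this step. Counting starts at the first minimum, in gas-phase electronic energy. The path crosses a saddle point 5.7 kcal/mol above the start. The barrier counts from a single arrangement and conformer of the partners, and a lower one may exist. The second minimum sits 5.1 kcal/mol below the first. Only this one step of the cycle was calculated.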